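I begin with the drawing. The step as drawn is `O=[c:5]1[o:2][n:6][c:3](-[c:7]2ccc(-c3ccccc3)nc2)[o:9]1>>O=[C:5]=[O:2].c1ccc(-c2cc[c:7]([N:6]=[C:3]=[O:9])cn2)cc1`. The ring has five atoms: C5, O2, N6, C3 and O9. C5 carries the exocyclic oxygen and sits between O2 and O9. N6 sits between O2 and C3. C3 carries the pyridine ring through C7, and that ring bears a phenyl group. I count the drawn changes now. C7-C3 breaks, N6-O2 breaks, C5-O9 breaks, and C7-N6 forms.

The step drawn here, read from left to right, is a loss of carbon dioxide from a dioxazolone to an isocyanate (the Lossen type).

What would a forecaster make of the climb? The forecaster reasoned that stretching N6-O2 would govern the barrier. The forecaster thought the electron-poor pyridine ring a reluctant migrating group. The phenyl group should add only weak help. Loss of carbon dioxide should give a strong push.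

What about the overall energy change? The forecaster expected the strong carbon-oxygen double bonds of carbon dioxide to make the step release energy. The forecaster reasoned that losing a ring with a weak nitrogen-oxygen bond should help too. The conjugated isocyanate should add to that.

I need an energy now. Unless something else is named, an energy here is an electronic energy at ωB97M-V/def2-TZVP on geometries from B3LYP-D3(BJ)/def2-SVP in the gas phase, and a barrier is counted from the reactant at its lowest located minimum. For this saddle point the calculation gives a barrier of 44.9 kcal/mol in electronic energy above the reactant at its lowest located minimum at ωB97M-V/def2-TZVP//B3LYP-D3(BJ)/def2-SVP in the gas phase. The blind forecast of 36.0 kcal/mol for the barrier in electronic energy above the reactant at its lowest located minimum at ωB97M-V/def2-TZVP//B3LYP-D3(BJ)/def2-SVP in the gas phase was 8.9 kcal/mol too low.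

I keep the geometries and change the method. On the geometries optimised at B3LYP-D3(BJ)/def2-SVP, the saddle point's and those of the minima on both sides, the barrier in electronic energy above the reactant at its lowest located minimum in the gas phase comes to 42.1 kcal/mol at B3LYP-D3(BJ)/def2-SVP, 40.9 kcal/mol at B3LYP-D3(BJ)/6-31G(d), 49.6 kcal/mol at PBE0-D3(BJ)/def2-SVP and 44.9 kcal/mol at ωB97M-V/def2-TZVP. I take the shifts one at a time. Going from B3LYP-D3(BJ)/def2-SVP to B3LYP-D3(BJ)/6-31G(d)//B3LYP-D3(BJ)/def2-SVP, in electronic energy in the gas phase, lowers the barrier, counted from the reactant at its lowest located minimum, by 1.2 kcal/mol. Next, going from B3LYP-D3(BJ)/def2-SVP to PBE0-D3(BJ)/def2-SVP//B3LYP-D3(BJ)/def2-SVP, in electronic energy in the gas phase, raises the barrier, counted from the reactant at its lowest located minimum, by 7.5 kcal/mol.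

I add the continuum media last. Going from the gas phase to a conductor-like polarizable continuum model of acetonitrile at B3LYP-D3(BJ)/def2-SVP, in electronic energy, moves the barrier, counted from the reactant at its lowest located minimum, by 0.3 kcal/mol, which counts as about the same. For the second model of that medium, going from the gas phase to the SMD (solvation model based on density) continuum model of acetonitrile at B3LYP-D3(BJ)/def2-SVP, in electronic energy, moves the barrier, counted from the reactant at its lowest located minimum, by 0.5 kcal/mol, which counts as about the same. I switch to the other medium. Going from the gas phase to a conductor-like polarizable continuum model of toluene at B3LYP-D3(BJ)/def2-SVP, in electronic energy, moves the barrier, counted from the reactant at its lowest located minimum, by 0.2 kcal/mol, which counts as about the same. For its second model, going from the gas phase to the SMD (solvation model based on density) continuum model of toluene at B3LYP-D3(BJ)/def2-SVP, in electronic energy, moves the barrier, counted from the reactant at its lowest located minimum, by 0.2 kcal/mol, which counts as about the same.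

Where does the step lead? The path ends in a -40.7 kcal/mol reaction energy in electronic energy between the minima at the two ends of the path at ωB97M-V/def2-TZVP//B3LYP-D3(BJ)/def2-SVP in the gas phase. The step also shows a -45.8 kcal/mol reaction energy in electronic energy between the minima at the two ends of the path at B3LYP-D3(BJ)/def2-SVP in the gas phase. The products give a -38.1 kcal/mol reaction energy in electronic energy between the separate, relaxed molecules of the two sides at ωB97M-V/def2-TZVP//B3LYP-D3(BJ)/def2-SVP in the gas phase. The blind forecast of -45.0 kcal/mol for the reaction energy in electronic energy between the separate, relaxed molecules of the two sides at ωB97M-V/def2-TZVP//B3LYP-D3(BJ)/def2-SVP in the gas phase was 6.9 kcal/mol too low.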